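Problem. A primary alcohol carrying a cyclopropene ring on its side chain hands two hydrogens to the ring's double bond within the same molecule: `C(C1[CH:6]=[CH:8]1)[CH2:9][OH:1]>>C(C1[CH2:6][CH2:8]1)[CH:9]=[O:1]`. How high is the barrier, and what are the lengths of the four bonds to the two moving hydrogens at the transition state? The convention for the answer comes next.

The data set of Grambow, Pattanaik and Green reports no path followed down from this saddle point; it checked that the motion of the imaginary mode fits the bonds that change. The saddle point and the energies at B97-D3/def2-mSVP are the set's: electronic energies in the gas phase, each side as the set optimised it. Ours, at B3LYP-D3(BJ)/def2-SVP on the set's geometries, are the bond orders (Wiberg, IAO basis), the IAO charges and any energy named at that level. The direction told here is the opposite of the one that the set lists, and the barrier at the set's level is counted from the set's own energies of the saddle point and of the side told here as the reactant.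

Solution. Read the drawn structures side by side. In the reactant `[OH:1][CH2:9]CC1[CH:6]=[CH:8]1` H9 sits on the carbinol carbon C9 and H1 on the oxygen O1. In the product `[O:1]=[CH:9]CC1[CH2:6][CH2:8]1` the former H9 sits on C6 and the former H1 on C8. So C9-H9 breaks and O1-H1 breaks, while C6-H9 forms and C8-H1 forms. The carbon-oxygen bond O1-C9 rises to a double bond, giving the aldehyde, and C6-C8 drops to a single bond, giving the cyclopropane. The reacting atoms O1, H1, C8, C6, H9 and C9 close a ring of six atoms at the transition state.

What would one expect from the structures alone? The forecaster reasoned that saturating the cyclopropene double bond should release much energy, and that this should pull the barrier below that of an ordinary alkene. It reasoned that the short tether would keep the two hydrogens from reaching the double bond ideally, so that some distortion should add to the cost. The forecaster thought that a product side so low in energy should give a transition state with both new bonds to hydrogen still long. It expected the hydride-like H9 to be a little less advanced than the proton-like H1, so that C6-H9 should be a little longer than C8-H1.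

Now the energies. For the step as a whole the calculation finds a -43.9 kcal/mol reaction energy. The climb comes out as a barrier of 29.9 kcal/mol above the reactant, and the blind forecast of 33.0 kcal/mol for the barrier came out 3.1 kcal/mol too high. The way back has a reverse barrier above the product that comes to 73.7 kcal/mol.

Next the geometry of the six-atom ring. The optimised saddle point has C9-H9 at 1.34 Å and O1-H1 at 1.11 Å and C6-H9 at 1.43 Å and C8-H1 at 1.55 Å at the transition state. For comparison, the two breaking bonds show C9-H9 measuring 1.11 Å in the reactant and O1-H1 measuring 0.98 Å. On the bond to C6: the blind forecast of 1.52 Å for C6-H9 at the transition state came out 0.09 Å too long, which counts as a hit. The forecast of 1.45 Å for C8-H1 came out 0.10 Å too short, which counts as a hit. Setting the two new bonds beside each other, C8-H1 at the transition state, 1.55 Å, is longer than C6-H9, 1.43 Å. The forecaster's guess that C6-H9 would be the longer of the two did not hold. The bond orders give a measure of progress: on average the four forming and breaking bonds stand at 36% of their change in bond order at the transition state.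

In short: a barrier of 29.9 kcal/mol above the reactant at B97-D3/def2-mSVP; C9-H9 at 1.34 Å and O1-H1 at 1.11 Å and C6-H9 at 1.43 Å and C8-H1 at 1.55 Å at the transition state.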